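On seeing the two molecules, the forecaster thought of a group transfer between two copies of one imine, `CC(C)=N`. The labelled reaction is `C[C:8](=[NH:4])[CH3:2].C[C:1](C)=[NH:6]>>C[C:8]#[N:4].C[C:1](C)([NH2:6])[CH3:2]`. As drawn, one imine gives up a methyl carbon, C2, and the hydrogen on its nitrogen, H4. The other imine takes up both, C2 at its imine carbon C1 and H4 at its nitrogen N6. Two bonds form, C1-C2 and N6-H4. Two bonds break, C2-C8 and N4-H4. The products are the nitrile `CC#N` and the amine `CC(C)(C)N`.

The forecaster reasoned that the cost of the step should lie in the methyl shift. It argued that a methyl group would have to bind to two carbons at once through poor overlap, and that nothing would weaken its bond to C8. The transfer of hydrogen between two nitrogens was expected to be cheap by comparison. The forecaster concluded that the barrier should be very high.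

For the geometry, the forecaster pictured the methyl group roughly equidistant between its two carbons, with long partial bonds to both. From this picture it guessed the length of C1-C2. The forecaster reasoned that a proton on N6 would make C1 a better place for the methyl group to land. It therefore expected H4 to lie largely on the side of N6 at the saddle point, and it expected N4-H4 to be substantially stretched. The forecaster assumed a balance of energies close to even between the two sides. With the carbon transfer expected to be partly done, it judged that the transition state would be central.

The RGD1 data set gives the saddle point and the energies: electronic energies at B3LYP-D3/TZVP in the gas phase, each side as the set optimised it, each molecule on its own. Ours, on the set's geometries, are the bond orders (Wiberg, IAO basis) and the IAO charges, at B3LYP-D3(BJ)/def2-SVP. The set assigned the saddle point to this reaction with a trained classifier, and it reports no path followed from it at a DFT level.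

At the saddle point the reacting atoms form a ring of six atoms. The methyl carbon comes up for inspection at once, and the optimised structure has C1-C2 at 2.53 Å at the transition state. On this carbon-carbon distance: the forecast of 2.15 Å for C1-C2 was 0.38 Å too short. On the other side of the same carbon, the geometry shows C2-C8 at 2.19 Å. The methyl group thus lies nearer to C8 than to C1, whereas the forecaster had pictured it roughly equidistant. The bond orders that belong to these two contacts are a C1-C2 bond order of 0.29 and a C2-C8 bond order of 0.39.

The hydrogen is the next atom to ask about. Toward the nitrogen that gives it up, the structure has N4-H4 at 1.64 Å. The forecast of 1.45 Å for N4-H4 was 0.19 Å too short. Toward the nitrogen that receives it, the calculation finds N6-H4 at 1.06 Å. In bond orders, the bond order of N6-H4 at the transition state, 0.72, is larger than that of C1-C2, 0.29, and the bond order of C2-C8 at the transition state, 0.39, is larger than that of N4-H4, 0.18. The two carbon-nitrogen bonds of the ring complete the picture, with a C8-N4 bond order of 2.50 at the transition state and a C1-N6 bond order of 1.46.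

How far has each bond come in its change? For the two bonds to the methyl carbon, C1-C2 stands at 29% of its change in bond order, and C2-C8 stands at 61% of its change in bond order. For the two bonds to hydrogen, N6-H4 stands at 77% of its change in bond order, and N4-H4 stands at 81% of its change in bond order. Between the two forming bonds, N6-H4 is further along than C1-C2 at the transition state. Over the whole set, on average the four forming and breaking bonds stand at 62% of their change in bond order at the transition state, and the same analysis yields a synchronicity of 0.82 at the transition state. As to where the saddle point lies between the two sides, the blind forecast that the transition state would be central does not hold: the transition state is late.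

The energies remain. The balance between the two sides comes out as a -8.4 kcal/mol reaction energy. At this level, that is further downhill than the nearly even balance that the forecaster assumed. For the way back, the data set has a 71.1 kcal/mol reverse barrier above the separate products. In the forward direction the climb amounts to a 62.7 kcal/mol barrier above the separate reactants. Concerning that height, the blind forecast of 85.0 kcal/mol for the barrier was 22.3 kcal/mol too high.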